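`O=[N+]([O-])c1ccc([C:5]#[N+:7][N-:8][CH:4]=[CH2:1])cc1`

The bonds to be made and broken lie among C5, N7, N8, C4 and C1, in the reaction as drawn: `O=[N+]([O-])c1ccc([C:5]#[N+:7][N-:8][CH:4]=[CH2:1])cc1>>O=[N+]([O-])c1ccc([C:5]2=[N:7][N:8]=[CH:4][CH2:1]2)cc1`. The step drawn here, read from left to right, is a 1,5-electrocyclisation of an N-vinyl nitrile imine.

The reactant `[CH2:1]=[CH:4][N-:8][N+:7]#[C:5]c1ccc([N+](=O)[O-])cc1` is an open chain of five heavy atoms, running C5, N7, N8, C4, C1. C5 stands at one end and carries a benzene ring, with a nitro group attached para to C5; it bears no hydrogen. C5 is joined to N7 by a triple bond. N7 bears a formal positive charge and N8 a formal negative charge, and N8 holds the vinyl group through N8-C4. C4 carries one hydrogen and is doubly bonded to C1, the other end of the chain, which carries two hydrogens. The two ends of the chain, C5 and C1, are the atoms that have to be joined. C5-C1 forms, and it is the one new bond of the step; no bond among the reacting atoms breaks outright. C4-C1 drops to a single bond. N8-C4 rises to a double bond. C5-N7, triple in the reactant, is drawn double on the other side. No hydrogen changes place, and the benzene ring and its nitro group are drawn alike on both sides. The product `O=[N+]([O-])c1ccc([C:5]2=[N:7][N:8]=[CH:4][CH2:1]2)cc1` holds a new five-membered ring with two adjacent nitrogens and no formal charge on N7 or N8; C5 now bears the benzene ring, and C1 is a methylene group between C4 and C5.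

The geometries come from B3LYP-D3(BJ)/def2-SVP; the barriers, electronic energies in the gas phase, count from the reactant at its lowest located minimum. This step's barrier reads 18.7 kcal/mol at B3LYP-D3(BJ)/def2-SVP and 13.8 kcal/mol at ωB97M-V/def2-TZVP, a move by -4.9 kcal/mol. Of its class 100 steps are computed alike: for them that move has a median of -3.4 kcal/mol, and eight of ten lie between -4.6 kcal/mol and -2.9 kcal/mol: this step lies under the lower end of that span. In eight of ten or more of these steps the class's median, added to the barrier at B3LYP-D3(BJ)/def2-SVP, gave the barrier at ωB97M-V/def2-TZVP to within 1.2 kcal/mol: on a next step of the class computed alike allow for that much. On this step itself 18.7 kcal/mol with the median added gives 15.3 kcal/mol, 1.5 kcal/mol from the 13.8 kcal/mol at ωB97M-V/def2-TZVP: outside that allowance; taken as it is, the barrier at B3LYP-D3(BJ)/def2-SVP misses that at ωB97M-V/def2-TZVP by 4.9 kcal/mol; this step is itself among the 100 steps counted.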